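Start at the reactant end of the path, before any bond has started to change. The reaction as drawn is `C[C:3](=[O:6])[C:2](C(F)F)=[C:10]=[O:8].C[C:9]#[CH:7]>>C[c:3]1[o:6][c:9](C)[cH:7][c:10](=[O:8])[c:2]1C(F)F`. As drawn, from left to right, this step is a [4+2] cycloaddition of an alpha-oxoketene with an alkyne to a 4H-pyran-4-one.

At this end nothing joins the two molecules yet, so take the left-hand one atom by atom. C2 is the hub: it carries the difluoromethyl group, it is joined by a single bond to C3, and it is joined by a double bond to C10. C3 is a ketone carbon: it carries a methyl group and is double-bonded to O6. C10 is the middle carbon of the ketene: it carries no group of its own, just its double bonds to C2 and to O8. The chain O6, C3, C2, C10 therefore runs through four atoms, and its two ends, O6 and C10, are the atoms that take up the alkyne. The right-hand molecule is small. C9 carries a methyl group, C7 carries a hydrogen, and a triple bond joins the two.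

Now read across the arrow. Two bonds form: O6-C9 and C10-C7. No bond breaks. The rest is a shift of bond order along the chain. O6-C3 drops to a single bond, C3-C2 rises to a double bond, C2-C10 drops to a single bond, and C9-C7 drops to a double bond. C10-O8 is drawn as a double bond on both sides of the arrow, and in the product it is the carbonyl on the ring.

The atoms O6, C3, C2, C10, C7 and C9 now make a six-membered ring. Every group stays on the atom that carried it. In the product O6 therefore stands between two methyl-bearing carbons, C3 and C9, and the carbonyl carbon C10 stands between C2 with its difluoromethyl group and C7 with its hydrogen. The two new bonds have different neighbours as drawn: O6-C9 ends on a carbon bearing a methyl group, and C10-C7 starts next to the difluoromethyl-bearing C2 and ends on a carbon bearing hydrogen.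

A bond's progress is the share made of its change in Wiberg bond order from end to end of the path; the energies, electronic, in the gas phase, at B3LYP-D3(BJ)/def2-SVP, count from the complex of the two partners. The barrier comes to 17.1 kcal/mol, the reaction energy to -60.9 kcal/mol. The saddle point in numbers: O6-C9 2.41 Å (bond order 0.09) and C10-C7 1.98 Å (bond order 0.39). 22%: so far, on the mean, the two forming bonds have come at the saddle point; over 244 steps of the class, computed alike, the median is 24%, and the middle eight tenths run from 15% to 27%: this step lies inside that span. Halved at the median of their reaction energies, -58.4 kcal/mol, these steps show a median of 23% at the saddle points of the more downhill half and of 25% in the other half: in this class the bonds have come less far at the saddle points of the more downhill steps; this step is of the more downhill half. Its class beside two others computed alike, in the order of their median reaction energies; each gives that median and the median of how far the bonds have come at the saddle points: this step's own class, 244 steps: -58.4 kcal/mol, 24%; 54 steps of the kind a transfer of two hydrogens from an amine borane to an imine: -19.8 kcal/mol, 38%; 83 steps of the kind a loss of dihydrogen from a cyclohexa-1,4-diene to an arene: -2.6 kcal/mol, 48%. In 0 of every 100 steps of this step's class the bond that stands in O6-C9's place is further along at the saddle point than the one in C10-C7's, in 67 the other way round; in 33 the two are level or no call can be made; in this step C10-C7 is the further along. On a next step of this step's class allow for 9 points to either side of the class's median: eight of ten or more of its steps lie within that; less far the more downhill that next step is.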